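Start with the groups on and next to the reacting carbons. The diene `N#C[C:2]([CH:4]=[CH2:5])=[CH2:7]` carries one cyano group, on C2, and its chain runs C7, C2, C4, C5, with a methylene end at C5 and another at C7; C4 holds one hydrogen. The alkyne `N#C[C:3]#[C:6]C#N` has a cyano group on each carbon of its triple bond, C3 and C6. On the other side stands one molecule, `N#C[C:2]1=[CH:4][CH2:5][C:3](C#N)=[C:6](C#N)[CH2:7]1`.

The step drawn here, read from left to right, is a Diels-Alder reaction with an alkyne as the dienophile.

Two new bonds appear in the product, C5-C3 and C7-C6. They close a six-membered ring that reads C2, C4, C5, C3, C6, C7. No pair of bonded atoms comes apart; what is gone is bond multiplicity. C2-C7 and C5-C4, both double in the diene, are single bonds in the product. C4-C2, single in the diene, is a double bond in the product. C3-C6, triple in the alkyne, is a double bond in the ring. In the ring, C5 and C7 are each bonded to a carbon of the former alkyne, and each of C3 and C6 has three carbon neighbours: its two ring partners and the carbon of its cyano group.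

Electronic energies in the gas phase are used throughout; the geometries come from B3LYP-D3(BJ)/def2-SVP and stay the same at both levels; reaction energies are differences between the separate, relaxed molecules of the two sides. This step's reaction energy is -66.5 kcal/mol at B3LYP-D3(BJ)/def2-SVP and -60.9 kcal/mol at B3LYP-D3(BJ)/def2-TZVP: a shift of +5.6 kcal/mol. In this class, with 121 steps counted, the median shift is +5.7 kcal/mol, with eight of ten between +4.9 kcal/mol and +8.3 kcal/mol; this step is among those counted and lies inside that span. For a further step of this class, add 5.7 kcal/mol to its reaction energy at B3LYP-D3(BJ)/def2-SVP to estimate the one at B3LYP-D3(BJ)/def2-TZVP, with a margin of 2.6 kcal/mol, as far as that span reaches from the median; what the margin covers is the shift's spread among the counted steps, not the error of either level. Applied to this step, the rule turns -66.5 kcal/mol into -60.8 kcal/mol (plus 5.7 kcal/mol), against -60.9 kcal/mol at B3LYP-D3(BJ)/def2-TZVP; the difference, 0.1 kcal/mol, is inside the margin.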